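I start with the drawing and read what stands on the reacting atoms: `CC(C)Cc1cc[c:3](-[c:1]2[n:9][o:5][c:7](=O)[o:2]2)s1>>CC(C)Cc1cc[c:3]([N:9]=[C:1]=[O:2])s1.O=[C:7]=[O:5]`. C3 is a ring carbon of a thiophene, bonded to the sulfur. The other carbon bonded to that sulfur carries the isobutyl group. C3 also carries C1 of a five-membered ring. I walk round that ring: C1, N9, O5, C7, O2, then back to C1. C1 has N9 and O2 as ring neighbours. N9 and O5 are bonded to each other. C7 has O5 and O2 as ring neighbours and bears a carbonyl oxygen outside the ring. On the right side, C3 carries N9, N9 is joined to C1, and C1 is joined to O2. C7 leaves with O5 and its carbonyl oxygen as carbon dioxide. So C3-N9 forms, while C3-C1, N9-O5 and C7-O2 break. C1-O2 gains double-bond character, and O5-C7 gains double-bond character.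

As drawn, from left to right, this step is a loss of carbon dioxide from a dioxazolone to an isocyanate (the Lossen type).

The saddle point and the minima on both sides were optimised at B3LYP-D3(BJ)/def2-SVP in the gas phase. Every other level here is a single point on those geometries. How high does the saddle point stand above the reactant? What does each other level do to that number? And what is the energy of the two product molecules against the reactant? A word on the energies: unless something else is named, an energy here is an electronic energy at B3LYP-D3(BJ)/def2-SVP in the gas phase and a barrier is counted from the reactant at its lowest located minimum.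

I take the shifts ahead of the barriers, each counted from the geometry's own level. I begin with the two levels whose names lack the dispersion term. For the first of them, going from B3LYP-D3(BJ)/def2-SVP to B3LYP/6-31G(d)//B3LYP-D3(BJ)/def2-SVP, in electronic energy in the gas phase, moves the barrier, counted from the reactant at its lowest located minimum, by 0.8 kcal/mol: the two values count as about the same. For the second, which keeps the basis set of the geometry's own level, at B3LYP-D3(BJ)/def2-SVP, in electronic energy, the D3(BJ) dispersion term moves the barrier, counted from the reactant at its lowest located minimum, by 0.4 kcal/mol: the two values count as about the same. Now the dispersion term returns to the name, with the basis set of the first level: going from B3LYP-D3(BJ)/def2-SVP to B3LYP-D3(BJ)/6-31G(d)//B3LYP-D3(BJ)/def2-SVP, in electronic energy in the gas phase, lowers the barrier, counted from the reactant at its lowest located minimum, by 1.1 kcal/mol. A third basis set comes next: going from B3LYP-D3(BJ)/def2-SVP to B3LYP-D3(BJ)/def2-TZVP//B3LYP-D3(BJ)/def2-SVP, in electronic energy in the gas phase, lowers the barrier, counted from the reactant at its lowest located minimum, by 3.9 kcal/mol. The last level keeps that basis set and names a different functional: going from B3LYP-D3(BJ)/def2-SVP to PBE0-D3(BJ)/def2-TZVP//B3LYP-D3(BJ)/def2-SVP, in electronic energy in the gas phase, raises the barrier, counted from the reactant at its lowest located minimum, by 4.7 kcal/mol.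

Now the barriers themselves, in the same order of levels. With the saddle point and the minima on both sides kept as optimised at B3LYP-D3(BJ)/def2-SVP, the barrier in electronic energy above the reactant at its lowest located minimum in the gas phase comes to 40.4 kcal/mol at B3LYP-D3(BJ)/def2-SVP, 39.6 kcal/mol at B3LYP/6-31G(d), 40.8 kcal/mol at B3LYP/def2-SVP, 39.3 kcal/mol at B3LYP-D3(BJ)/6-31G(d), 36.5 kcal/mol at B3LYP-D3(BJ)/def2-TZVP and 45.1 kcal/mol at PBE0-D3(BJ)/def2-TZVP.

Now the reaction energies, in that order again. For the step as drawn, the calculation arrives at a -38.6 kcal/mol reaction energy at B3LYP-D3(BJ)/def2-SVP in the gas phase, in electronic energy, between the separate, relaxed molecules of the two sides. Next in line stands a -36.7 kcal/mol reaction energy at B3LYP/6-31G(d)//B3LYP-D3(BJ)/def2-SVP in the gas phase, in electronic energy, between the separate, relaxed molecules of the two sides. After that comes a -42.1 kcal/mol reaction energy at B3LYP/def2-SVP//B3LYP-D3(BJ)/def2-SVP in the gas phase, in electronic energy, between the separate, relaxed molecules of the two sides. Then there is a -33.2 kcal/mol reaction energy at B3LYP-D3(BJ)/6-31G(d)//B3LYP-D3(BJ)/def2-SVP in the gas phase, in electronic energy, between the separate, relaxed molecules of the two sides. The third basis set brings a -41.7 kcal/mol reaction energy at B3LYP-D3(BJ)/def2-TZVP//B3LYP-D3(BJ)/def2-SVP in the gas phase, in electronic energy, between the separate, relaxed molecules of the two sides. And the last entry is a -33.7 kcal/mol reaction energy at PBE0-D3(BJ)/def2-TZVP//B3LYP-D3(BJ)/def2-SVP in the gas phase, in electronic energy, between the separate, relaxed molecules of the two sides.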